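`CO[C:8]1=[C:7](c2ccccn2)[CH2:2][S:3](=O)(=O)[CH2:1]1`

You ask: if a step has one saddle point, how can "the barrier" come out as several different numbers?

Begin with the molecule as drawn. Its ring has five atoms: S3, C1, C8, C7 and C2. S3 carries two oxygens and is bonded to the two methylene carbons, C1 and C2. Beside C1 stands C8, which bears a methoxy group. Beside C2 stands C7, which bears a pyridine ring, joined through the carbon next to its nitrogen. C7 and C8 are the two carbons of the ring's double bond.

Written out, the step is `CO[C:8]1=[C:7](c2ccccn2)[CH2:2][S:3](=O)(=O)[CH2:1]1>>CO[C:8]([C:7](c1ccccn1)=[CH2:2])=[CH2:1].O=[S:3]=O`. The step drawn here, read from left to right, is a cheletropic loss of sulfur dioxide from a 3-sulfolene to a diene. Reading across the arrow, C2-S3 and C1-S3 break. C2-C7 rises to a double bond, C8-C1 rises to a double bond, and C7-C8 drops to a single bond.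

Now the open questions. How high does the saddle point stand above the reactant? Does that height move when the kind of energy changes? Does it move when the method changes on the same geometries, or when a continuum medium surrounds the molecule?

A quoted barrier needs its conventions first. Here, barriers are counted from the reactant at its lowest located minimum; unless something else is named they are given in electronic energy, in the gas phase, at ωB97M-V/def2-TZVP//B3LYP-D3(BJ)/def2-SVP. For this saddle point the calculation arrives at a barrier in electronic energy above the reactant at its lowest located minimum at ωB97M-V/def2-TZVP//B3LYP-D3(BJ)/def2-SVP in the gas phase that comes to 34.2 kcal/mol.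

Take the kinds of energy one at a time. Zero-point energy comes in first, with a barrier in electronic energy with zero-point energy above the reactant at its lowest located minimum at ωB97M-V/def2-TZVP//B3LYP-D3(BJ)/def2-SVP in the gas phase that comes to 32.4 kcal/mol. Enthalpy is next, with a barrier in enthalpy above the reactant at its lowest located minimum at ωB97M-V/def2-TZVP//B3LYP-D3(BJ)/def2-SVP in the gas phase that comes to 32.6 kcal/mol.

The free energy of activation is the free-energy difference between the saddle point and the reactant, the quantity that enters a rate expression. In its harmonic form, this step has a barrier in free energy (harmonic, 1 atm) above the reactant at its lowest located minimum at ωB97M-V/def2-TZVP//B3LYP-D3(BJ)/def2-SVP in the gas phase that comes to 32.3 kcal/mol. A different handling of the low modes brings a barrier in free energy (low modes after Grimme, 1 atm) above the reactant at its lowest located minimum at ωB97M-V/def2-TZVP//B3LYP-D3(BJ)/def2-SVP in the gas phase that comes to 32.3 kcal/mol. The standard state comes after that, and the harmonic form then shows a barrier in free energy (harmonic, 1 M) above the reactant at its lowest located minimum at ωB97M-V/def2-TZVP//B3LYP-D3(BJ)/def2-SVP in the gas phase that comes to 32.3 kcal/mol. With both changes in place, the climb stands as a barrier in free energy (low modes after Grimme, 1 M) above the reactant at its lowest located minimum at ωB97M-V/def2-TZVP//B3LYP-D3(BJ)/def2-SVP in the gas phase that comes to 32.3 kcal/mol.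

Now hold the atoms where the optimisation left them and change the method alone. Keeping the structures of the saddle point and of the minima on both sides as B3LYP-D3(BJ)/def2-SVP gave them, the barrier in electronic energy above the reactant at its lowest located minimum in the gas phase is 20.8 kcal/mol at B3LYP-D3(BJ)/def2-SVP, 23.9 kcal/mol at B3LYP/6-31G(d), 26.3 kcal/mol at B3LYP-D3(BJ)/def2-TZVP and 34.2 kcal/mol at ωB97M-V/def2-TZVP. Two of these entries can also be put as shifts. Set against B3LYP-D3(BJ)/def2-SVP, B3LYP/6-31G(d)//B3LYP-D3(BJ)/def2-SVP raises the barrier, counted from the reactant at its lowest located minimum, by 3.0 kcal/mol, both in electronic energy in the gas phase. Set against B3LYP-D3(BJ)/def2-SVP, B3LYP-D3(BJ)/def2-TZVP//B3LYP-D3(BJ)/def2-SVP raises the barrier, counted from the reactant at its lowest located minimum, by 5.5 kcal/mol, both in electronic energy in the gas phase.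

The continuum media remain, each taken with two models. Going from the gas phase to a conductor-like polarizable continuum model of acetonitrile at B3LYP-D3(BJ)/def2-SVP, in electronic energy, moves the barrier, counted from the reactant at its lowest located minimum, by 0.7 kcal/mol, which counts as about the same. Going from the gas phase to the SMD (solvation model based on density) continuum model of acetonitrile at B3LYP-D3(BJ)/def2-SVP, in electronic energy, raises the barrier, counted from the reactant at its lowest located minimum, by 1.1 kcal/mol. The second medium goes through the same pair of models. Going from the gas phase to a conductor-like polarizable continuum model of toluene at B3LYP-D3(BJ)/def2-SVP, in electronic energy, moves the barrier, counted from the reactant at its lowest located minimum, by 0.5 kcal/mol, which counts as about the same. Going from the gas phase to the SMD (solvation model based on density) continuum model of toluene at B3LYP-D3(BJ)/def2-SVP, in electronic energy, moves the barrier, counted from the reactant at its lowest located minimum, by 0.9 kcal/mol, which counts as about the same.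

Where does the step lead, once the saddle point is passed? The path ends with a 0.5 kcal/mol reaction energy in electronic energy between the minima at the two ends of the path at B3LYP-D3(BJ)/def2-SVP in the gas phase. It also ends with a 12.5 kcal/mol reaction energy in electronic energy between the minima at the two ends of the path at ωB97M-V/def2-TZVP//B3LYP-D3(BJ)/def2-SVP in the gas phase.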